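Let us put the step on the board: `c1n(Cc2ccccc2)nnc1/[CH:3]=[CH:6]/C(NO)=O.[CH:8]1=[CH:9][CH:4]=[CH:1]C1.c1(c(c(c1=O)Nc1ccccc1)Nc1ccccc1)=O>>c1ccccc1Cn1cc(nn1)[C@@H:3]1[C@@H:1]2C[C@@H:8]([CH:9]=[CH:4]2)[C@H:6]1C(=O)NO.c1cc(ccc1)Nc1c(c(=O)c1=O)Nc1ccccc1`. The forecaster was given the structures, the changing bonds, the method and what was asked, but no number. The forecaster reasoned that the diphenylsquaramide would bind the carbonyl oxygen of the substrate and would lower the acceptor orbital of the alkene. The forecaster argued that the carbonyl group would polarise the alkene and would make C3 its more electrophilic end. Binding at the carbonyl should strengthen this effect, so C3-C1 should be clearly the shorter of the forming bonds at the saddle point. The triazole on C3 should oppose this somewhat, and the forecaster thought that the gap between them would stay moderate. The forecaster concluded that C6-C8 would be the clearly longer bond, with a definite length guessed for each.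

Then the forecaster turned to the barrier. The forecaster argued that cyclopentadiene should be an unusually reactive diene. The substituent on the beta carbon should cost some energy, since it would reduce reactivity and lose conjugation. Binding to the diphenylsquaramide should win some of that back. The forecaster assumed that the three partners would lie together at the foot of the climb, and it reasoned that the whole climb would count with no gain from their association. The forecaster judged that one blind figure should weigh these effects against each other.

Now let us read the board ourselves. This is a Diels-Alder reaction of an unsaturated carbonyl compound with a squaramide beside it. In the reactants C3 carries the triazole ring and C6 carries the carbonyl group, while C1, C4, C9 and C8 are the linked diene carbons of the cyclopentadiene. In the product C3-C1 and C6-C8 are new bonds. C6-C3, C1-C4 and C9-C8 each drop to a single bond, and C4-C9 becomes double. The diphenylsquaramide stands unchanged on both sides.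

How high is the climb, then? A neural network potential named OrbMol v2 produced energies and structures. The potential was fitted to ωB97M-V/def2-TZVPD. Energies and geometries both include a correction from a small network trained on like steps at the potential's target DFT level. The zero is the minimum at the start of the path, with gas-phase electronic energy; at the reactant end the molecules form a single complex. This step has a 19.7 kcal/mol barrier. The blind guess of 16.0 kcal/mol for the barrier turned out 3.7 kcal/mol too low. The energy balance of the step is an energy change of -22.0 kcal/mol from the first minimum to the last, the products lying together as one complex. The barrier counts from one arrangement and conformer of the partners, and a lower one is not ruled out.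

Now for the geometry at the transition state. GFN2-xTB provided the bond orders, of Wiberg's kind. For the forming bonds, the transition state shows a bond order of 0.34 for C3-C1 in the transition state and a bond order of 0.26 for C6-C8. The drawn double bonds show a bond order of 1.42 for C6-C3, a bond order of 1.45 for C1-C4 and a bond order of 1.50 for C9-C8. Beside them stands a bond order of 1.38 for C4-C9.

Now the product: it has C3-C1 measuring 1.57 Å in the path's last minimum and C6-C8 measuring 1.57 Å at the end of the path. Back at the saddle point, the computed structure shows C3-C1 measuring 2.15 Å at the saddle point. The guess of 2.08 Å for C3-C1 proved 0.07 Å too short. For the other new bond, the same picture has C6-C8 of length 2.30 Å at the saddle point. The guess of 2.50 Å for C6-C8 turned out 0.20 Å too long. A hydrogen bond that is not drawn joins a hydrogen on nitrogen of the diphenylsquaramide to a carbonyl oxygen (two bonds from C6) at all three points. The drawing leaves out a hydrogen bond from another hydrogen on nitrogen of the diphenylsquaramide to a carbonyl oxygen (two bonds from C6), present at all three points. The carbonyl group on the alkene lies under the diene (endo), and the other approach is not told here.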